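The 4-methoxyphenyl member: `COc1ccc([C@@H:6](C)[c:2]2[n:3][o:5][c:1](=O)[o:7]2)cc1>>COc1ccc([C@@H:6](C)[N:3]=[C:2]=[O:7])cc1.O=[C:1]=[O:5]`. The 4-nitrophenyl member: `C[C@H:6](c1ccc([N+](=O)[O-])cc1)[c:2]1[n:3][o:5][c:1](=O)[o:7]1>>C[C@H:6](c1ccc([N+](=O)[O-])cc1)[N:3]=[C:2]=[O:7].O=[C:1]=[O:5]`. One class holds both reactions shown: taken from left to right as drawn, either one is a loss of carbon dioxide from a dioxazolone to an isocyanate (the Lossen type).

The 4-methoxyphenyl member and the 4-nitrophenyl member have the same five-membered ring on the left-hand side and the same bond changes between the two sides. That ring is made up of C2, N3, O5, C1 and O7, with a carbonyl oxygen on C1. C2 carries C6, a carbon that also holds a methyl group, a hydrogen and an aryl group. Each left-hand side is a single molecule. Each right-hand side is two molecules. One is the isocyanate, in which C6 is bonded to N3, N3 to C2 and C2 to O7. The other is carbon dioxide, made up of C1, O5 and the carbonyl oxygen.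

The right-hand side has one new bond, C6-N3. Three bonds of the left-hand side are gone: C6-C2, N3-O5 and C1-O7. C2-O7 rises to a double bond, and so does O5-C1.

The one group that differs is the aryl group on C6: 4-methoxyphenyl in one member, 4-nitrophenyl in the other. It sits directly on C6 on both sides, and C6 is an atom whose bonds change. On the left-hand side its neighbour across the changing bond is C2; on the right-hand side that neighbour is N3. The methoxy group and the nitro group themselves stand further off, on the benzene ring, at the position opposite the ring carbon bonded to C6.

The four numbers rest on the structures optimised in the gas phase; a difference of 1.0 kcal/mol or less is too close to call; above that, the lower reaction energy is the more negative or less positive one; what is compared throughout is the electronic reaction energy at B3LYP-D3(BJ)/def2-SVP; a reaction energy is, for both members, the difference between the separate, relaxed molecules of the two sides, left-hand side subtracted from right-hand side. Taken in the gas phase, the reaction energy is -39.6 kcal/mol in the 4-methoxyphenyl member's case and -40.9 kcal/mol in the 4-nitrophenyl member's: a difference of 1.3 kcal/mol, and the 4-nitrophenyl member lies lower. The 4-methoxyphenyl member has a reaction energy of -38.4 kcal/mol in a conductor-like polarizable continuum model of acetonitrile, the 4-nitrophenyl member one of -39.4 kcal/mol: a difference of 1.0 kcal/mol, too close to call. Run the 4-nitrophenyl member's reaction forwards and the 4-methoxyphenyl member's backwards, on paper: the energy of that exchange is the 4-nitrophenyl member's reaction energy less the 4-methoxyphenyl member's. Putting the conductor-like model of acetonitrile in place of the gas phase shifts the 4-methoxyphenyl member's reaction energy by +1.2 kcal/mol and the 4-nitrophenyl member's by +1.5 kcal/mol; with its sign, the difference is -1.3 kcal/mol before and -1.0 kcal/mol after the change, 0.3 kcal/mol apart. For this class the count runs over 269 pairs, which draw on 190 reactions: a reaction energy shifts by 1.1 kcal/mol in the median, a difference by 0.2 kcal/mol (sizes only); eight in ten differences change by 0.5 kcal/mol at most; a lower member is named in the gas phase in 104 pairs; in the conductor-like model of acetonitrile that member stays lower in 96, gives way in none, and the call is too close in 8; this pair was itself counted. For one more pair from the class, estimate the difference in the conductor-like model of acetonitrile by the one in the gas phase; eight times out of ten the two lie within 0.5 kcal/mol; the ranking is kept in 96 of 104 ranked pairs; single reaction energies are shifted at least twice as much, 1.1 kcal/mol against 0.2 kcal/mol in the median; the counts compare one setting with the other and give no verdict on the continuum model. This pair's own difference changes by 0.3 kcal/mol between the two settings, within the rule's 0.5 kcal/mol; and a ranking is possible in the gas phase (the 4-nitrophenyl member lower) but not in the conductor-like model of acetonitrile.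

How often such an estimate holds was counted on some computed cases of the class; for further cases it may hold less often.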